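`C[CH2:6][CH:2](C)[NH:7][O:4][CH:8]=O`

Notes to self, one fragmentation step. C2 carries a methyl group, an ethyl group attached through C6, and N7. N7 carries one hydrogen and O4, and O4 carries the formyl carbon C8. The step as drawn: `C[CH2:6][CH:2](C)[NH:7][O:4][CH:8]=O>>C/[CH:2]=[NH+:7]/[O-:4].C[CH2:6][CH:8]=O`. On the right, C2 is double-bonded to N7, N7 has the formal positive charge and O4 the formal negative one. The other fragment has C6 attached to C8, so the ethyl group has moved from C2 to the formyl carbon. Bond list: C6-C8 forms, C2-C6 breaks, C8-O4 breaks, and C2-N7 rises to a double bond. At the transition state, C2, C6, C8, O4 and N7 form a ring of five atoms.

From the structures the forecaster reasoned that an alkyl carbon would be a poor migrating partner, with no lone pair or pi system to ease the transfer. It reasoned that the gas phase would give no help with the charge separation in the fragment holding nitrogen and oxygen. It concluded that the barrier should be high. The forecaster argued that the nitrogen lone pair would push from the C2 side. C2-C6 should therefore lengthen first, with C6-C8 forming in concert. C8-O4 should break afterward, once C8 had become tetrahedral-like. The forecaster pictured a path in two stages, alkyl transfer and then scission of the ester bond. The transition state should lie near the middle of the path, balancing bond breaking at C2-C6 against a partly formed C6-C8 and a still intact C8-O4.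

Now the calculation. Unless something else is named, an energy here is an electronic energy at B3LYP-D3(BJ)/def2-SVP in the gas phase, and a barrier is counted from the minimum at the reactant end of the path. The charges are IAO charges and the bond orders are of Wiberg's kind, in the IAO basis.

Watch C6, sitting between C2 and C8: 1% into the stretch of the path in which the bonds change, the electronic energy at B3LYP-D3(BJ)/def2-SVP in the gas phase stands at 38.3 kcal/mol above the minimum at the reactant end of the path; C6-C8 is 2.52 Å long (bond order 0.03), C2-C6 is 1.86 Å long (0.89), C8-O4 is 1.36 Å long (1.07).

Where does the transition state lie? The transition state lies at 43% of the stretch of the path in which the bonds change. The blind forecast that the transition state would be central holds: judged by how far the bond changes have come, the transition state is central.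

The calculation gives an 81.0 kcal/mol barrier in electronic energy above the minimum at the reactant end of the path at B3LYP-D3(BJ)/def2-SVP in the gas phase. Beside it stands an 87.0 kcal/mol barrier in electronic energy above the minimum at the reactant end of the path at ωB97M-V/def2-TZVP//B3LYP-D3(BJ)/def2-SVP in the gas phase. On the height of the climb, the blind forecast of 50.0 kcal/mol for the barrier in electronic energy above the minimum at the reactant end of the path at B3LYP-D3(BJ)/def2-SVP in the gas phase lies 31.0 kcal/mol under the calculated value.

Do C2-C6 and C8-O4 change together or one after the other? The blind forecast that C2-C6 would change before C8-O4 along the path holds: along the path C2-C6 changes before C8-O4. C2-C6 is half changed at 34% of the stretch of the path in which the bonds change, and C8-O4 is half changed at 59% of that stretch. At the transition state, C2-C6 is further along than C8-O4. For the shape of the path, the blind forecast that the path would run in two stages does not hold: along the path the bonds change in one stage.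

Next, read C8-O4 and C6-C8 again: 74% into the stretch of the path in which the bonds change, the electronic energy at B3LYP-D3(BJ)/def2-SVP in the gas phase stands at 61.1 kcal/mol above the minimum at the reactant end of the path; C6-C8 is 1.72 Å long (bond order 0.86), C2-C6 is 2.60 Å long (0.03), C8-O4 is 1.77 Å long (0.41).

At 74% of that stretch the path is not yet at its end: the energy there lies 39.3 kcal/mol above the minimum at the product end of the path. The step comes out with a reaction energy in electronic energy between the minima at the two ends of the path at B3LYP-D3(BJ)/def2-SVP in the gas phase that comes to 21.8 kcal/mol.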